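What does the barrier of the step `O=[S@:4]1[CH2:5][C:3](c2ccccn2)=[CH:1][CH2:8][O:7]1>>O=[S:4]=[O:7].c1ccc([C:3](=[CH2:5])[CH:1]=[CH2:8])nc1` come to, and how does that number depend on what is counted?

The reactant holds a six-membered ring. S4 carries the oxygen outside the ring and is bonded to C5 and O7. C5 is a methylene group that links S4 to C3, and C8 is a methylene group that links O7 to C1. C3 carries the pyridyl group and is doubly bonded to C1. Two bonds must break, C5-S4 and C8-O7. Then C5-C3 rises to a double bond, C1-C8 rises to a double bond and O7-S4 rises to a double bond, while C3-C1 drops to a single bond. The products are sulfur dioxide `O=S=O` and the diene `C=CC(=C)c1ccccn1`. As drawn, from left to right, this step is a retro-hetero-Diels-Alder loss of sulfur dioxide from a sultine to a diene. The reacting atoms form a ring of six atoms at the transition state, which is exo.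

The forecaster reasoned that the pyridyl group on C3 would conjugate with the emerging diene. It judged that this group would lower the barrier against an unsubstituted ring and make the fragmentation less uphill. The forecaster assumed a weak carbon-sulfur bond and a product diene stabilised by conjugation and by the pyridyl group. It concluded that the extrusion should be uphill in electronic energy.

What follows is electronic energy at ωB97M-V/def2-TZVP on geometries from B3LYP-D3(BJ)/def2-SVP in the gas phase wherever nothing else is named, with each barrier counted from the reactant at its lowest located minimum. The calculation gives a 26.3 kcal/mol barrier in electronic energy above the reactant at its lowest located minimum at ωB97M-V/def2-TZVP//B3LYP-D3(BJ)/def2-SVP in the gas phase. The blind forecast of 21.0 kcal/mol for the barrier in electronic energy above the reactant at its lowest located minimum at ωB97M-V/def2-TZVP//B3LYP-D3(BJ)/def2-SVP in the gas phase lies 5.3 kcal/mol under the calculated value.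

The kind of energy comes next. Zero-point energy enters with a 24.6 kcal/mol barrier in electronic energy with zero-point energy above the reactant at its lowest located minimum at ωB97M-V/def2-TZVP//B3LYP-D3(BJ)/def2-SVP in the gas phase. Enthalpy brings a 24.7 kcal/mol barrier in enthalpy above the reactant at its lowest located minimum at ωB97M-V/def2-TZVP//B3LYP-D3(BJ)/def2-SVP in the gas phase.

The free energy of activation is the difference in Gibbs free energy between the saddle point and the reactant, the quantity that enters the rate of the step.

For this step the answer is a 24.4 kcal/mol barrier in free energy (harmonic, 1 atm) above the reactant at its lowest located minimum at ωB97M-V/def2-TZVP//B3LYP-D3(BJ)/def2-SVP in the gas phase. The treatment of the low modes yields a 24.4 kcal/mol barrier in free energy (low modes after Grimme, 1 atm) above the reactant at its lowest located minimum at ωB97M-V/def2-TZVP//B3LYP-D3(BJ)/def2-SVP in the gas phase. A change of standard state yields a 24.4 kcal/mol barrier in free energy (harmonic, 1 M) above the reactant at its lowest located minimum at ωB97M-V/def2-TZVP//B3LYP-D3(BJ)/def2-SVP in the gas phase. Both changes at once yield a 24.4 kcal/mol barrier in free energy (low modes after Grimme, 1 M) above the reactant at its lowest located minimum at ωB97M-V/def2-TZVP//B3LYP-D3(BJ)/def2-SVP in the gas phase.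

Now the level of theory: with the saddle point and the minima on both sides kept as optimised at B3LYP-D3(BJ)/def2-SVP, the barrier in electronic energy above the reactant at its lowest located minimum in the gas phase comes to 22.3 kcal/mol at B3LYP-D3(BJ)/def2-SVP, 21.1 kcal/mol at B3LYP/6-31G(d), 29.5 kcal/mol at M06-2X/6-311+G(d,p), 27.0 kcal/mol at M06-2X/def2-TZVP and 26.3 kcal/mol at ωB97M-V/def2-TZVP. Taking the shifts in turn, going from B3LYP-D3(BJ)/def2-SVP to B3LYP/6-31G(d)//B3LYP-D3(BJ)/def2-SVP, in electronic energy in the gas phase, lowers the barrier, counted from the reactant at its lowest located minimum, by 1.2 kcal/mol. Next, going from B3LYP-D3(BJ)/def2-SVP to M06-2X/6-311+G(d,p)//B3LYP-D3(BJ)/def2-SVP, in electronic energy in the gas phase, raises the barrier, counted from the reactant at its lowest located minimum, by 7.2 kcal/mol. Finally, going from B3LYP-D3(BJ)/def2-SVP to M06-2X/def2-TZVP//B3LYP-D3(BJ)/def2-SVP, in electronic energy in the gas phase, raises the barrier, counted from the reactant at its lowest located minimum, by 4.7 kcal/mol.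

The step leads to a reaction energy of 4.6 kcal/mol in electronic energy between the minima at the two ends of the path at ωB97M-V/def2-TZVP//B3LYP-D3(BJ)/def2-SVP in the gas phase. The geometry's own level has a reaction energy of 7.3 kcal/mol in electronic energy between the minima at the two ends of the path at B3LYP-D3(BJ)/def2-SVP in the gas phase. The calculation also has a reaction energy of 12.5 kcal/mol in electronic energy between the separate, relaxed molecules of the two sides at ωB97M-V/def2-TZVP//B3LYP-D3(BJ)/def2-SVP in the gas phase. The blind forecast of 6.0 kcal/mol for the reaction energy in electronic energy between the separate, relaxed molecules of the two sides at ωB97M-V/def2-TZVP//B3LYP-D3(BJ)/def2-SVP in the gas phase lies 6.5 kcal/mol under the calculated value.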